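The forecaster could see two drawn structures and the list of bonds that change. It could see no energy, no distance and no bond order.

What do the structures say? The reactant `CC(=O)[c:9]1[cH:2]cc[c:11]([O:4][CH2:8][CH:1]=[CH2:10])[cH:5]1` is a benzene ring that carries an allyl ether at C11 and an acetyl group at C9, with the ring carbon C5 between these two positions. The product `CC(=O)[C:9]1=[CH:2]C=C[C:11](=[O:4])[C@@H:5]1[CH2:10][CH:1]=[CH2:8]` has the allyl group on C5. Along the way O4-C8 breaks and C5-C10 forms. In the drawing C11-O4 rises to a double bond, C8-C1 rises to a double bond, and C1-C10 drops to a single bond. The atoms O4, C8, C1, C10, C5 and C11 make up a ring of six at the transition state, and its shape is a boat. The changes at C9-C5 and C2-C9 lie outside that ring.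

How high did the forecaster think the barrier would be? The forecaster reasoned that the benzene ring gives up its special stabilisation on the way to the dienone, so that the saddle point should lie well above the reactant. It reasoned that the boat shape would cost something beyond a chair. The forecaster thought that the acetyl group next to C5 would pull electron density from the attacking carbon and would push the barrier up somewhat.

What lengths did it picture? The forecaster expected the bond to oxygen to be already stretched while the new carbon-carbon contact would still be long. It reasoned that bond breaking and bond making would be roughly balanced and that the ring would have given up only part of its character, so the transition state should be central.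

Where does the new carbon-carbon bond stand at the saddle point? The optimised structure has C5-C10 measuring 2.24 Å at the transition state, against C5-C10 measuring 1.57 Å at the product end of the path. On this distance, the blind forecast of 2.25 Å for C5-C10 at the transition state is 0.01 Å longer than the calculated value and counts as a hit.

And the ether bond? It starts as O4-C8 measuring 1.42 Å at the reactant end of the path, and the saddle point shows O4-C8 measuring 2.18 Å at the transition state. The forecast of 1.95 Å for O4-C8 is 0.23 Å shorter than the calculated value.

How far have the two bonds come in terms of bond order? A convention is needed here: charges are IAO charges and bond orders are Wiberg bond orders in the IAO basis, at B3LYP-D3(BJ)/def2-SVP. By that count, O4-C8 stands at 72% of its change in bond order at the transition state, while C5-C10 stands at 37% of its change in bond order. Bond breaking is thus further ahead of bond making than the forecaster's guess of a rough balance suggested. The saddle point has O4-C8 with a bond order of 0.26 and C5-C10 with a bond order of 0.35. Within the allyl part the calculation finds C8-C1 with a bond order of 1.53 and C1-C10 with a bond order of 1.42. The oxygen carries -0.33 e on O4 at the reactant end of the path and -0.45 e on O4 at the transition state.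

What does that make of the position of the saddle point? In the calculation, the two forming and breaking bonds have made 55% of their change in bond order on average. As to the place on the path, the blind forecast that the transition state would be central holds: the transition state is central.

What does the step cost? For the energies, unless something else is named, an energy here is an electronic energy at ωB97M-V/def2-TZVP on geometries from B3LYP-D3(BJ)/def2-SVP in the gas phase, and a barrier is counted from the minimum at the reactant end of the path. The product end comes with a reaction energy of 10.5 kcal/mol in electronic energy between the minima at the two ends of the path at ωB97M-V/def2-TZVP//B3LYP-D3(BJ)/def2-SVP in the gas phase. The height depends on the functional: keeping the structures of the saddle point and of the minima on both sides as B3LYP-D3(BJ)/def2-SVP gave them, the barrier in electronic energy above the minimum at the reactant end of the path in the gas phase is 36.4 kcal/mol at B3LYP-D3(BJ)/def2-SVP, 38.7 kcal/mol at B3LYP/6-31G(d), 43.1 kcal/mol at M06-2X/6-311+G(d,p), 38.4 kcal/mol at PBE0-D3(BJ)/def2-TZVP and 43.4 kcal/mol at ωB97M-V/def2-TZVP. For the climb itself, the blind forecast of 38.0 kcal/mol for the barrier in electronic energy above the minimum at the reactant end of the path at ωB97M-V/def2-TZVP//B3LYP-D3(BJ)/def2-SVP in the gas phase lies 5.4 kcal/mol under the calculated value.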